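Look at what is drawn, and you can read much of this step off the structures. In `C[CH:8]=[C:9]=O`, C8 carries a methyl group and one hydrogen and is doubly bonded to C9, which is also doubly bonded to its own oxygen. In `[O:3]=[CH:4]c1cccs1`, C4 carries one hydrogen and a thiophene ring and is doubly bonded to O3. What does the product `C[C@@H:8]1[C:9](=O)[O:3][C@H:4]1c1cccs1` tell you? Two bonds form, C8-C4 and C9-O3. C8-C9 drops to a single bond, and C4-O3 drops to a single bond as well. The methyl group stays on C8, the thiophene ring stays on C4, and C9 keeps its own oxygen as a carbonyl group. Count around the product and you find a four-membered ring.

Where do the structures of the calculation come from? The saddle point and the minima on both sides were optimised at B3LYP-D3(BJ)/def2-SVP. The two other levels, B3LYP/6-31G(d) and B3LYP-D3(BJ)/def2-TZVP, are single points on those structures. That leaves you with open questions. How high is the barrier at each level? How far does the number differ from one level to the next? What does the whole step come to at each level?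

You need a convention for the numbers: energies are given in electronic energy at B3LYP-D3(BJ)/def2-SVP in the gas phase, unless something else is named, and a barrier is counted from the separated molecules.

What does moving away from the geometry's own level do to the barrier? Set against B3LYP-D3(BJ)/def2-SVP, B3LYP/6-31G(d)//B3LYP-D3(BJ)/def2-SVP raises the barrier, counted from the separated molecules, by 4.6 kcal/mol, both in electronic energy in the gas phase. And the remaining level? Set against B3LYP-D3(BJ)/def2-SVP, B3LYP-D3(BJ)/def2-TZVP//B3LYP-D3(BJ)/def2-SVP raises the barrier, counted from the separated molecules, by 3.0 kcal/mol, both in electronic energy in the gas phase.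

Now for the barriers themselves. In the calculation, keeping the structures of the saddle point and of the minima on both sides as B3LYP-D3(BJ)/def2-SVP gave them, the barrier in electronic energy above the separated molecules in the gas phase is 15.1 kcal/mol at B3LYP-D3(BJ)/def2-SVP, 19.7 kcal/mol at B3LYP/6-31G(d) and 18.1 kcal/mol at B3LYP-D3(BJ)/def2-TZVP.

Turn now to the two ends of the step. The geometry's own level gives a -28.2 kcal/mol reaction energy in electronic energy between the separate, relaxed molecules of the two sides at B3LYP-D3(BJ)/def2-SVP in the gas phase. Beside it stands a -23.3 kcal/mol reaction energy in electronic energy between the separate, relaxed molecules of the two sides at B3LYP/6-31G(d)//B3LYP-D3(BJ)/def2-SVP in the gas phase. The third entry is a -22.4 kcal/mol reaction energy in electronic energy between the separate, relaxed molecules of the two sides at B3LYP-D3(BJ)/def2-TZVP//B3LYP-D3(BJ)/def2-SVP in the gas phase. Outside that comparison, ωB97M-V/def2-TZVP, which benchmarks usually find more accurate, gives this step a barrier of 22.6 kcal/mol and a reaction energy of -30.2 kcal/mol on the same geometries.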